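A: The bonds to make in `COC(=O)[C:1](COC/[CH:5]=[CH:9]/[CH:8]=[CH2:6])=[CH2:2]>>COC(=O)[C@:1]12COC[C@@H:5]1[CH:9]=[CH:8][CH2:6][CH2:2]2` are C6-C2 and C5-C1.

B: Does any bond break outright, and what happens to the double bonds?

A: None breaks as drawn. C2-C1 drops to a single bond, C6-C8 drops to a single bond, C9-C5 drops to a single bond, and C8-C9 rises to a double bond.

B: What kind of step is that?

A: As drawn, from left to right, this step is an intramolecular Diels-Alder reaction.

B: And what does it build?

A: The product `COC(=O)[C@@:1]12[CH2:2][CH2:6][CH:8]=[CH:9][C@H:5]1COC2` has a six-membered ring of carbons fused to a five-membered ring that holds the oxygen. The ester group stays on C1, at the ring fusion.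

B: What shape does the saddle point take?

A: The optimised structure is trans at the ring fusion and s-cis at the carbonyl group on C1.

B: How high is the climb to it, and from where do we count?

A: For this step, unless something else is named, barriers are counted from the reactant at its lowest located minimum and given in electronic energy, in the gas phase, at ωB97M-V/def2-TZVP//B3LYP-D3(BJ)/def2-SVP. The saddle point then carries a barrier of 24.2 kcal/mol at ωB97M-V/def2-TZVP//B3LYP-D3(BJ)/def2-SVP in the gas phase, in electronic energy, above the reactant at its lowest located minimum.

B: The diene and the alkene belong to one molecule, so separated partners play no part in the count. What about the minimum at the reactant end of the path?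

A: As a starting point of its own, that minimum gives a barrier of 21.3 kcal/mol at ωB97M-V/def2-TZVP//B3LYP-D3(BJ)/def2-SVP in the gas phase, in electronic energy, above the minimum at the reactant end of the path.

B: Now the level of theory. What do the same geometries give with other methods?

A: Keeping the structures of the saddle point and of the minima on both sides as B3LYP-D3(BJ)/def2-SVP gave them, the barrier in electronic energy above the reactant at its lowest located minimum in the gas phase is 19.4 kcal/mol at B3LYP-D3(BJ)/def2-SVP, 23.0 kcal/mol at M06-2X/6-311+G(d,p), 24.2 kcal/mol at M06-2X/def2-TZVP and 24.2 kcal/mol at ωB97M-V/def2-TZVP.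

B: And measured against the level that produced the geometries, what are the shifts?

A: In electronic energy in the gas phase, the change from B3LYP-D3(BJ)/def2-SVP to M06-2X/6-311+G(d,p)//B3LYP-D3(BJ)/def2-SVP raises the barrier, counted from the reactant at its lowest located minimum, by 3.6 kcal/mol. Beside it, in electronic energy in the gas phase, the change from B3LYP-D3(BJ)/def2-SVP to M06-2X/def2-TZVP//B3LYP-D3(BJ)/def2-SVP raises the barrier, counted from the reactant at its lowest located minimum, by 4.8 kcal/mol.

B: Where does the step lead?

A: The step shows a reaction energy of -31.0 kcal/mol at B3LYP-D3(BJ)/def2-SVP in the gas phase, in electronic energy, between the minima at the two ends of the path. The same path has a reaction energy of -35.4 kcal/mol at ωB97M-V/def2-TZVP//B3LYP-D3(BJ)/def2-SVP in the gas phase, in electronic energy, between the minima at the two ends of the path.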